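What bonds change in the step `c1c(O)c(O)ccc1C[C@@]([CH:7]OC(/C=C/c1ccc(cc1)O)=O)(C(O)=O)O.[CH:6](C(OC)=O)=[CH2:8]>>C(=O)(/C=C/c1ccc(O)cc1)O[C@@H:7]([C@@](C(O)=O)(Cc1cc(O)c(O)cc1)O)[CH2:8][CH:6]C(=O)OC`, and how high is its barrier?

C7 is the radical carbon of the substrate. It carries one hydrogen and an ester oxygen, and its neighbouring carbon bears a hydroxyl group, a carboxylic acid group and a benzyl group with two ring hydroxyls. In the methyl acrylate, C6 bears the methyl ester group and C8 is the methylene end of the double bond. In kind, the step is an addition of a carbon radical to an alkene that carries an acceptor group.

Which atoms change their bonds? C7-C8 forms, and C8-C6 falls to a single bond. The drawn product places the radical centre on C6, beside the ester group, and C7 now carries four different groups. The hydroxyl groups, the carboxylic acid group and the second ester group appear unchanged on both sides.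

How far apart are C7 and C8 at the saddle point, and how long is the old double bond there? The optimised structure has a C7-C8 length of 2.29 Å in the transition state, with a C8-C6 separation of 1.36 Å at the transition state. For comparison, the old double bond measures C8-C6 at 1.33 Å at the reactant end, and the same bond measures C8-C6 at 1.48 Å in the path's last minimum. The new bond appears as C7-C8 at 1.56 Å at the path's end.

What does the step cost, and where does it finish in energy? Behind the energies and structures stands OrbMol v2, a neural network potential. Throughout, barriers count from the partners' complex, in gas-phase electronic energy. The addition has a barrier of 6.5 kcal/mol. For the whole step, the computation finds a -20.4 kcal/mol reaction energy from start to end of the path. One conformer and arrangement of the partners was followed, and a lower one is not ruled out. The potential was built to copy ωB97M-V in def2-TZVPD. A hydrogen bond that is not drawn joins a hydroxyl hydrogen of the substrate to a bridging oxygen of the methyl acrylate at the transition state.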